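Look at the two molecules as drawn before you think about any energy. The first is `CC(=O)/[CH:1]=[N+:3](/C)[O-:5]`. C1 carries an acetyl group and a hydrogen, N3 carries a methyl group and a formal positive charge, and O5 carries the formal negative charge. The second is `CC(=O)[C:6]#[CH:4]`. C4 is the end of the triple bond that bears a hydrogen, and C6 bears another acetyl group. What has to happen to reach `CC(=O)[C@H:1]1[N:3](C)[O:5][C:6](C(C)=O)=[CH:4]1`? The C1-C4 bond forms and the O5-C6 bond forms. The C1-N3 bond drops to a single bond, the C4-C6 bond drops to a double bond, and you are left with a ring of five atoms in the product.

How high would you put the barrier from the structures alone? A forecaster who saw only the drawings reasoned that the acetyl group on C1 should make the first molecule a poorer donor. It reasoned that this would partly cancel what the acetyl group on the alkyne provides. The forecaster thought that an alkyne would be a stiffer partner than an alkene, and that the conjugated system of the first molecule would have to be disrupted on the way up. For the reaction energy, the forecaster argued that trading pi bonds for two new sigma bonds should release a great deal of energy. It thought that the weak bond between nitrogen and oxygen in the ring would take some of that gain away.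

Now you need a convention: energies are given in electronic energy at ωB97M-V/def2-TZVP//B3LYP-D3(BJ)/def2-SVP in the gas phase, unless something else is named, and a barrier is counted from the separated molecules. For the saddle point the calculation finds a barrier in electronic energy above the separated molecules at ωB97M-V/def2-TZVP//B3LYP-D3(BJ)/def2-SVP in the gas phase that comes to 8.1 kcal/mol. On the height of the climb, the blind forecast of 15.0 kcal/mol for the barrier in electronic energy above the separated molecules at ωB97M-V/def2-TZVP//B3LYP-D3(BJ)/def2-SVP in the gas phase lies 6.9 kcal/mol over the calculated value. The product side comes with a reaction energy in electronic energy between the separate, relaxed molecules of the two sides at ωB97M-V/def2-TZVP//B3LYP-D3(BJ)/def2-SVP in the gas phase that comes to -52.6 kcal/mol. The blind forecast of -36.0 kcal/mol for the reaction energy in electronic energy between the separate, relaxed molecules of the two sides at ωB97M-V/def2-TZVP//B3LYP-D3(BJ)/def2-SVP in the gas phase lies 16.6 kcal/mol over the calculated value.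

From where else can you count? The two partners form a complex on their way in, and from that starting point the same saddle point has a barrier in electronic energy above the complex of the two partners at ωB97M-V/def2-TZVP//B3LYP-D3(BJ)/def2-SVP in the gas phase that comes to 16.6 kcal/mol.

What do other levels say on the same geometries? Set side by side, with the saddle point and the minima on both sides kept as optimised at B3LYP-D3(BJ)/def2-SVP, the barrier in electronic energy above the separated molecules in the gas phase comes to 3.7 kcal/mol at B3LYP-D3(BJ)/def2-SVP, 9.3 kcal/mol at M06-2X/def2-TZVP, 8.3 kcal/mol at ωB97X-D/6-311+G(d,p), 10.1 kcal/mol at ωB97X-D/def2-TZVP and 8.1 kcal/mol at ωB97M-V/def2-TZVP.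

And what does a surrounding medium do? For the continuum of toluene, going from the gas phase to the SMD (solvation model based on density) continuum model of toluene at B3LYP-D3(BJ)/def2-SVP, in electronic energy, raises the barrier, counted from the separated molecules, by 1.8 kcal/mol. For acetonitrile, going from the gas phase to the SMD (solvation model based on density) continuum model of acetonitrile at B3LYP-D3(BJ)/def2-SVP, in electronic energy, raises the barrier, counted from the separated molecules, by 2.7 kcal/mol.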